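`Br[c:2]1o[cH:3][cH:5][cH:8]1.C=C[CH:9]=[O:1]`

Two new bonds have to be made here: C3-C9 forms and C2-O1 forms, and no bond breaks outright. The partners are a bromofuran, `Brc1ccco1`, and acrolein, `C=CC=O`, and the whole change reads `Br[c:2]1o[cH:3][cH:5][cH:8]1.C=C[CH:9]=[O:1]>>C=C[C@H:9]1[C@@H:3]2O[C@@:2](Br)([CH:8]=[CH:5]2)[O:1]1`.

The furan ring holds five atoms: C2, the ring oxygen, C3, C5 and C8. C2 and C3 are the two carbons joined to the ring oxygen. C2 carries the bromine, while C3, C5 and C8 carry one hydrogen each. In acrolein, C9 is the carbonyl carbon and O1 its oxygen, and C9 carries one hydrogen and a vinyl group. The bromine thus sits on the furan carbon that takes up the new bond to oxygen, and the vinyl group sits on the aldehyde carbon that takes up the new bond to carbon.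

Within the furan, C3-C5 drops to a single bond, C8-C2 drops to a single bond and C5-C8 rises to a double bond. In the aldehyde, C9-O1 drops to a single bond. The atoms C3, C5, C8, C2, O1 and C9 make up the ring of the transition state, reached along the endo approach.

The product is `C=C[C@@H:9]1[O:1][C@:2]2(Br)[CH:8]=[CH:5][C@H:3]1O2`, a bicycle with C2 and C3 as its bridgeheads. Three bridges join them: the old furan oxygen alone, C8 and C5 with their double bond, and O1 with C9. The bromine ends up on bridgehead C2, which now holds two oxygens and C8 as well. C3 keeps its hydrogen at the other bridgehead. The vinyl group ends up on C9, in the bridge beside O1, with its own double bond as drawn in acrolein.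

As drawn, this reaction is a hetero-Diels-Alder reaction of a diene with a heterodienophile; a card of that class is counted over 33 such reactions that we have computed ourselves, each with a path that joins its two ends; all of them are computed here along the path that takes the endo approach, and pair a furan with an aliphatic aldehyde. Energies are electronic energies at ωB97M-V/def2-TZVP//B3LYP-D3(BJ)/def2-SVP in the gas phase; a barrier counts from the separated molecules. Eight of ten barriers of the card lie between 14.3 kcal/mol and 28.6 kcal/mol; the median is 26.1 kcal/mol. How far such an estimate carries, the members show: left out in turn and given the median of the others, they are missed by 4.6 kcal/mol on the mean; for 42% of them the estimate lies within two kcal/mol. Made without this reaction, the estimate is 26.3 kcal/mol. The calculation gives a barrier of 26.0 kcal/mol. Among the card's barriers this one lies inside the span that holds eight of ten. The estimate missed by 0.3 kcal/mol, too high; that is smaller than the card's mean error of 4.6 kcal/mol. At the saddle point, C3-C9 measures 1.83 Å to 1.95 Å in eight of ten of the card's reactions, 1.87 Å by the card's estimate and 1.88 Å in the calculation; C2-O1 measures 1.90 Å to 2.07 Å in eight of ten of the card's reactions, 1.98 Å by the card's estimate and 1.95 Å in the calculation. By how far its bonds have changed, this is a central transition state.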